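Which bonds have to be made and which are gone, between which labelled atoms, in `C[N-:7][N+:2]#[C:9]C(F)(F)F.CC[C:3]#[CH:8]>>CC[c:3]1[n:7](C)[n:2][c:9](C(F)(F)F)[cH:8]1`?

The step drawn here, read from left to right, is a 1,3-dipolar cycloaddition of a nitrile imine to an alkyne.

C9-C8 and N7-C3 are the two bonds that have to be made, and both are new on the product side. Gone from that side are two triple bonds: C9-N2 in the nitrile imine `C[N-:7][N+:2]#[C:9]C(F)(F)F` and C8-C3 in the alkyne `[CH:8]#[C:3]CC` each stand there as a ring bond. In the nitrile imine, N7 carries a methyl group and the formal negative charge, N2 carries the formal positive charge, and C9 carries a trifluoromethyl group. In the alkyne, C3 bears an ethyl group and C8 bears a hydrogen at the end of the chain. The product `CC[c:3]1[cH:8][c:9](C(F)(F)F)[n:2][n:7]1C` is a neutral pyrazole, a five-membered ring with two neighbouring nitrogen atoms. In it, the methyl-bearing N7 stands next to the ethyl-bearing C3, and the trifluoromethyl-bearing C9 stands next to C8, the one ring carbon with a hydrogen.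

The comparison is of electronic energies in the gas phase; the two levels differ in how the energy is computed, not in the structures: the geometries are those of B3LYP-D3(BJ)/def2-SVP; reaction energies are differences between the separate, relaxed molecules of the two sides. This step's reaction energy reads -110.4 kcal/mol at B3LYP/def2-SVP and -117.1 kcal/mol at B3LYP-D3(BJ)/def2-SVP, a shift of -6.7 kcal/mol. Over 384 counted steps of this class, the shift has a median of -7.7 kcal/mol, eight of ten from -9.7 kcal/mol to -5.3 kcal/mol; this step, one of those counted, lies inside that span. With a further step of this class in hand, the estimate of the reaction energy at B3LYP-D3(BJ)/def2-SVP is the value at B3LYP/def2-SVP less 7.7 kcal/mol; 2.4 kcal/mol is the margin (how far that span reaches from its median); such a margin covers the move from one level to the other and says nothing of the error left at the second. Applied to this step, the rule turns -110.4 kcal/mol into -118.1 kcal/mol (less 7.7 kcal/mol); the calculation at B3LYP-D3(BJ)/def2-SVP has -117.1 kcal/mol, 1.0 kcal/mol away, inside the margin.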